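In `COC(OC)[C:4]1=[C:3](C)[C:2](=O)[C:8](=[O:7])[O:5]1>>COC(OC)[C:4]([C:3](C)=[C:2]=O)=[O:5].[C-:8]#[O+:7]`, a dimethoxymethyl group sits on C4, next to the ring oxygen O5, and a methyl group sits on C3, next to C2. As drawn, from left to right, this step is a loss of carbon monoxide from a furan-2,3-dione to an alpha-oxoketene. The reactant `COC(OC)[C:4]1=[C:3](C)[C:2](=O)[C:8](=[O:7])[O:5]1` is a five-membered ring with one ring oxygen. Its ring atoms run C4, C3, C2, C8, O5, with a carbon-carbon double bond between C4 and C3. C2 carries a carbonyl oxygen, and C8 carries the carbonyl oxygen O7 beside its bond to the ring oxygen O5. Two molecules stand on the product side. One is the open-chain `COC(OC)[C:4](=[O:5])[C:3](C)=[C:2]=O`, in which C4 is a ketone carbon that bears O5 and the dimethoxymethyl group, while C3 bears the methyl group and is joined to C2. The other is carbon monoxide, `[C-:8]#[O+:7]`, made up of C8 and O7 and drawn with a triple bond, a formal negative charge on C8 and a formal positive charge on O7. Two bonds break, O5-C8 and C8-C2, and these take C8 out of the ring. No pair of atoms is bonded on the product side that was unbonded in the reactant. O5-C4 rises to a double bond, C2-C3 rises to a double bond, and C3-C4 drops to a single bond. C2 carries two double bonds in the product, one to C3 and one to its oxygen. The energies are electronic, in the gas phase; the geometries come from B3LYP-D3(BJ)/def2-SVP and stay the same at both levels; each reaction energy is taken between the separate, relaxed molecules of the two sides. For this step the calculation gives a reaction energy of 14.3 kcal/mol at B3LYP/def2-SVP and of 17.2 kcal/mol at B3LYP-D3(BJ)/def2-SVP: the reaction energy shifts by +2.9 kcal/mol. Among the 350 steps counted for this class, the shift has its median at +3.0 kcal/mol; +2.6 kcal/mol to +3.2 kcal/mol holds eight of ten; among those counted, this step lies inside that span. On a further step of the class, add 3.0 kcal/mol to the value at B3LYP/def2-SVP, and the result estimates its reaction energy at B3LYP-D3(BJ)/def2-SVP, give or take 0.4 kcal/mol, as far as that span reaches from the median; that margin is on the change of level alone. This step by the rule: 14.3 kcal/mol plus 3.0 kcal/mol comes to 17.3 kcal/mol; the value computed at B3LYP-D3(BJ)/def2-SVP is 17.2 kcal/mol; the difference, 0.1 kcal/mol, is inside the margin.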